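The bonds to make and break, named by their labels, all stand in `[N-:7]=[N+:3]=[O:2].CC(C)(C)OC(=O)[CH:5]=[CH2:6]>>CC(C)(C)OC(=O)[C@H:5]1[O:2][N:3]=[N:7][CH2:6]1`. As drawn, from left to right, this step is a 1,3-dipolar cycloaddition of nitrous oxide to an alkene. Two bonds form: O2-C5 and N7-C6. On the left, nitrous oxide is an open chain of three atoms, drawn with two double bonds: N7 at the nitrogen end with a formal negative charge, N3 in the middle with a formal positive charge, and O2 at the oxygen end. Its partner is tert-butyl acrylate, whose alkene carbons are C5 and C6. C6 is a methylene end with two hydrogens. C5 has one hydrogen and the ester group, whose single-bonded oxygen carries the tert-butyl group. On the right stands one neutral molecule, a five-membered ring running C5, O2, N3, N7, C6 and back to C5. None of its atoms bears a formal charge, and no atom is lost from either reactant. C5-C6 drops to a single bond. O2-N3 drops to a single bond. The one double bond in the ring joins N3 and N7. C5 has four different neighbours in the product and is drawn as a stereocentre with one configuration. Both levels are run on one set of geometries, from B3LYP-D3(BJ)/def2-SVP; by reaction energy is meant the difference between the separate, relaxed molecules of the two sides; the comparison is of electronic energies in the gas phase. At M06-2X/def2-TZVP this step's reaction energy is -7.1 kcal/mol; at ωB97M-V/def2-TZVP it is -9.2 kcal/mol: a shift of -2.1 kcal/mol. For this class (284 counted steps), the shift has its median at -2.3 kcal/mol; -2.9 kcal/mol to -1.8 kcal/mol holds eight of ten; this step, one of those counted, lies inside that span. As to a further step of the class, take 2.3 kcal/mol off its reaction energy at M06-2X/def2-TZVP to estimate the one at ωB97M-V/def2-TZVP, with a margin of 0.6 kcal/mol (how far that span reaches from its median); it is the shift's spread that the margin measures: how near either level comes to the true value is another matter. This step by the rule: -7.1 kcal/mol less 2.3 kcal/mol comes to -9.4 kcal/mol; the value computed at ωB97M-V/def2-TZVP is -9.2 kcal/mol, 0.2 kcal/mol away, inside the margin; the rule aside, 2.1 kcal/mol separates the value at M06-2X/def2-TZVP from the value at ωB97M-V/def2-TZVP.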